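Notes to self on the bonds to make and break in `CC[N+:9](=[CH2:4])[O-:8].C[C:3]#[C:7]c1ncco1>>CC[N:9]1[CH2:4][C:7](c2ncco2)=[C:3](C)[O:8]1`: C4-C7 and O8-C3 form, C4-N9 drops to a single bond, and C7-C3 drops to a double bond. As drawn, from left to right, this step is a 1,3-dipolar cycloaddition of a nitrone to an alkyne. The nitrone `[CH2:4]=[N+:9]([O-:8])CC` has three substituents on N9, which bears the formal plus charge: the ethyl group, O8 with the formal minus charge, and C4, a methylene end double-bonded to N9. The alkyne `C[C:3]#[C:7]c1ncco1` has two different ends. C3 carries a methyl group, and C7 carries an oxazole ring, attached through the ring carbon that stands between the ring nitrogen and the ring oxygen. As drawn, the methylene end C4 goes to the oxazole-bearing C7, and O8 goes to the methyl-bearing C3. The new ring in the product `CC[N:9]1[CH2:4][C:7](c2ncco2)=[C:3](C)[O:8]1` has five atoms, N9, C4, C7, C3 and O8, with no formal charges left. N9 now has single bonds to the ethyl group, C4 and O8. Gas phase, electronic energies, barriers from the complex of the two partners; the geometries come from B3LYP-D3(BJ)/def2-SVP. This step's barrier reads 17.5 kcal/mol at M06-2X/def2-TZVP and 16.7 kcal/mol at ωB97M-V/def2-TZVP, a move by -0.8 kcal/mol. The 55 steps of its class computed alike show -1.4 kcal/mol in the median for that change, eight of ten between -2.1 kcal/mol and -1.0 kcal/mol: this step lies over the upper end of that span. For a next step of this class computed alike, add the class's median to its barrier at M06-2X/def2-TZVP and allow 0.7 kcal/mol either way for the barrier at ωB97M-V/def2-TZVP: it held in eight of ten or more of these steps. If nothing is added, this step's barrier at M06-2X/def2-TZVP is 0.8 kcal/mol off the one at ωB97M-V/def2-TZVP; adding the median gives 16.1 kcal/mol and leaves 0.6 kcal/mol: within the allowance; the allowance is the longer of the span's two sides from the median, so a step beyond the end nearer the median can still lie within the allowance. This step is itself among the 55 steps counted.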